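Question: in the step `C[N+:3](C)([CH2:1][CH3:5])[CH-:4][c:7]1ccccc1Cl>>[CH2:5]=[CH2:1].C[N:3](C)[CH2:4][c:7]1ccccc1Cl`, how high is the barrier, and what does the transition state look like?

Seeing the structures, the forecaster thought that the negatively charged benzylic carbon C4 would act as an internal base. It reasoned that C4 would reach over to C5 and pull off H5 as the bond from C1 to nitrogen let go.

The drawing gives the connections. C4 carries the formal negative charge and the ortho-chlorophenyl ring. It is bonded to N3, which carries the formal positive charge and two methyl groups. N3 is also bonded to C1, C1 is bonded to C5, and H5 is one of the hydrogens on C5. In the product drawing H5-C4 forms, H5-C5 breaks and C1-N3 breaks, while C5-C1 rises to a double bond. Ethylene leaves, N3 ends as a neutral tertiary amine, and C4 ends as a benzylic methylene.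

The step drawn here, read from left to right, is an alpha',beta elimination of a free ammonium ylide over five centres, the ylide carbon taking the beta hydrogen, giving an alkene and a tertiary amine.

The forecaster reasoned that the ring on C4 would delocalize the carbanion and make the ylide a weaker base. It expected this to raise the barrier. The ortho chlorine should add a little further stabilization by induction. The forecaster judged that H5 would not be especially acidic. It expected no conjugative help for the double bond developing between C1 and C5. On the other side, the forecaster reasoned that the cation on nitrogen would make C1-N3 a reasonably good leaving bond. It expected a large driving force because a charge-separated ylide would become two neutral closed-shell molecules. From this balance the forecaster inferred a figure for the barrier.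

For the geometry, the forecaster pictured C1-N3 as stretched but still unbroken at the transition state. It pictured H5 in transit between C5 and C4, and it assigned a distance to the forming contact with C4. The forecaster argued that the large exothermicity would pull the transition state earlier, against the need to stretch a strong bond to nitrogen. It concluded that the transition state would be central.

Now to the optimised structures, beginning with the bond to nitrogen. In the calculation the path opens with a C1-N3 distance of 1.54 Å at the reactant end of the path and comes to a C1-N3 distance of 2.26 Å at the transition state. The forecast of 2.05 Å for C1-N3 came out 0.21 Å too short.

The hydrogen is the next question. Its old bond starts from an H5-C5 distance of 1.10 Å at the reactant end of the path, and the saddle point has an H5-C5 distance of 1.23 Å at the transition state. The new bond to C4 ends the path with an H5-C4 distance of 1.10 Å at the product end of the path, and the saddle point has an H5-C4 distance of 1.66 Å at the transition state. The forecast of 1.40 Å for H5-C4 came out 0.26 Å too short. The same structure has an angle H5-C5-C1-N3 of 4° at the transition state.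

By bond order is meant the Wiberg bond order in the IAO basis, by charge the IAO charge, at B3LYP-D3(BJ)/def2-SVP. How far has each bond come? The saddle point carries C1-N3 with a bond order of 0.31 at the transition state, H5-C5 with a bond order of 0.66 and H5-C4 with a bond order of 0.26. Beside these stand C5-C1 with a bond order of 1.31 and C4-C7 with a bond order of 1.15. C1-N3 has covered 66% of the way to its product bond order. H5-C5 has covered 30% of the way to its product bond order, and H5-C4 has covered 27% of the way to its product bond order. On average the three forming and breaking bonds stand at 41% of their change in bond order. As to the position of the saddle point on the path, the blind forecast that the transition state would be central holds: the transition state is central.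

The course of the reaction comes next. The path runs in one stage. Along the path H5-C5 lags behind C1-N3, and along the path H5-C5 and H5-C4 change together. The charges belong to the same account. The path opens with a charge of -0.39 e on C4 at the reactant end of the path, and the saddle point has a charge of -0.19 e on C4 at the transition state. Nitrogen starts from a charge of 0.09 e on N3 at the reactant end of the path and stands at a charge of -0.06 e on N3 at the transition state.

The remaining question is the height of the barrier. Barriers are counted from the minimum at the reactant end of the path; unless something else is named they are given in electronic energy, in the gas phase, at ωB97M-V/def2-TZVP//B3LYP-D3(BJ)/def2-SVP. The step as a whole carries a -30.9 kcal/mol reaction energy in electronic energy between the minima at the two ends of the path at ωB97M-V/def2-TZVP//B3LYP-D3(BJ)/def2-SVP in the gas phase. Going from the gas phase to the SMD (solvation model based on density) continuum model of toluene at B3LYP-D3(BJ)/def2-SVP, in electronic energy, raises the barrier, counted from the reactant at its lowest located minimum, by 4.5 kcal/mol. Going from the gas phase to the SMD (solvation model based on density) continuum model of acetonitrile at B3LYP-D3(BJ)/def2-SVP, in electronic energy, raises the barrier, counted from the reactant at its lowest located minimum, by 9.7 kcal/mol. The functionals can be set side by side. The barrier in electronic energy above the minimum at the reactant end of the path in the gas phase, always with the saddle point and the minima on both sides as optimised at B3LYP-D3(BJ)/def2-SVP, comes to 9.9 kcal/mol at B3LYP-D3(BJ)/def2-SVP, 10.8 kcal/mol at B3LYP-D3(BJ)/def2-TZVP, 19.4 kcal/mol at M06-2X/def2-TZVP, 17.8 kcal/mol at ωB97X-D/def2-TZVP and 19.8 kcal/mol at ωB97M-V/def2-TZVP. The blind forecast of 25.0 kcal/mol for the barrier in electronic energy above the minimum at the reactant end of the path at ωB97M-V/def2-TZVP//B3LYP-D3(BJ)/def2-SVP in the gas phase came out 5.2 kcal/mol too high.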